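The bonds to make and break come straight off the labels in `O=[C:3]([CH:8]=[N+:4]=[N-:9])[CH2:2]CBr>>[N:9]#[N:4].O=[C:3]=[CH:8][CH2:2]CBr`. C2-C8 forms. C2-C3 breaks. C8-N4 breaks. That makes one bond formed and two broken, and two further bonds change without being made or broken. C3-C8 rises to a double bond. N4-N9 is drawn double on the left and triple on the right.

Now the starting material, read straight from the drawing. `[N-:9]=[N+:4]=[CH:8][C:3](=O)[CH2:2]CBr` is a diazo ketone. C3 is the carbonyl carbon and keeps its oxygen on both sides of the arrow. C8 is the carbon on one side of that carbonyl: it has one hydrogen and the diazo group, with N4 bonded to C8 and N9 at the outer end. N4 has the formal plus charge and N9 the formal minus charge. On the other side of the carbonyl stands C2, a methylene, and C2 carries a second methylene that ends in bromine.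

The right side has two molecules. `[N:9]#[N:4]` is dinitrogen, made of N4 and N9 and nothing else. `O=[C:3]=[CH:8][CH2:2]CBr` is a ketene: C3 still has its oxygen, C3 and C8 are now doubly bonded, and C8 has its hydrogen and C2. Neither product has a formal charge.

Follow the carbons and the change is easy to state. Four carbons make an unbranched chain on the left, and four make an unbranched chain on the right, but the sequence along the chain differs. On the left C3 stands between C8 and C2. On the right C8 stands between C3 and C2. So the arm that starts at C2 moves from C3 across to C8, taking the bromine with it, and the two nitrogens leave C8. The carbon bearing the bromine takes no part in the bond changes as drawn.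

The question for a chemist planning this step is how high the barrier is.

Energies are electronic, at B3LYP-D3(BJ)/def2-SVP; the barrier is counted from the minimum at the reactant end of the path; each number in a solvent rests on single points at the gas-phase geometries and is set against the gas phase; 0.5 kcal/mol or less counts as about the same.

For this step the calculation finds a barrier of 44.4 kcal/mol in the gas phase.

The conductor-like model lowers the barrier by 0.4 kcal/mol in acetonitrile and lowers it by 0.3 kcal/mol in toluene: both count as about the same as in the gas phase.

SMD raises the barrier by 0.4 kcal/mol in acetonitrile and raises it by 0.8 kcal/mol in toluene: the first counts as about the same as in the gas phase.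

Between the conductor-like model and SMD the barrier differs most for toluene: by 1.1 kcal/mol, SMD's being the higher.

By charge is meant the IAO charge.

The labelled atoms are the methylene carbon C2, the carbonyl carbon C3, the diazo carbon C8 and the two nitrogens N4 and N9; at them C2-C8 forms, C2-C3 and C8-N4 break, C3-C8 rises to a double bond and N4-N9 becomes the triple bond of dinitrogen.

At the transition state the labelled atoms bear 0.35 e less charge, signs aside, than at the reactant end of the path.

Of every 100 steps computed alike whose labelled atoms bear over 0.10 e less charge, signs aside, at the transition state, acetonitrile in the conductor-like model lowers the barrier in 31, leaves it about the same in 37 and raises it in 32: this step is one of the 37 with about the same barrier; in SMD acetonitrile leaves this step's barrier about the same. With the geometries unchanged, a better level, ωB97M-V/def2-TZVP, gives this step a gas-phase barrier of 34.4 kcal/mol.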